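In `CC/[N:6]=[C:1](\C)[N:5](c1ccoc1)[C:9](C)=O>>CC[N:6](/[C:1](C)=[N:5]/c1ccoc1)[C:9](C)=O`, the bond to be made is C9-N6 and the bond to be broken is C9-N5. As drawn, from left to right, this step is a 1,3-shift of an acyl group between the two nitrogens of an amidine. The reactant `CC/[N:6]=[C:1](\C)[N:5]([C:9](C)=O)c1ccoc1` is an amidine whose amidine carbon, C1, carries a methyl group and two nitrogens. N6 is the imine nitrogen: it is joined to C1 by the double bond and carries an ethyl group as its one other substituent. N5 is joined to C1 by a single bond and has two further substituents, the acetyl carbon C9 and a furan ring. That ring has five members, four carbons and one oxygen, and it is attached to N5 through a ring carbon that has no bond to the ring oxygen. C9 is a carbonyl carbon bearing a methyl group and its oxygen, and N5 is its third neighbour. As drawn, the ethyl group on N6 and the methyl group on C1 lie on the same side of the C1-N6 double bond, and N5 lies on the side opposite the ethyl group. C9 keeps its methyl group and its oxygen and exchanges N5 for N6 as its nitrogen partner. C9-N5 is lost and C9-N6 forms; N5-C1 rises to a double bond and C1-N6 drops to a single bond. The furan ring, the ethyl group and the methyl group on C1 take part in none of these changes. In the product `CC[N:6]([C:9](C)=O)/[C:1](C)=[N:5]/c1ccoc1`, N6 is an amide nitrogen bearing the ethyl group, the acetyl group and C1, and N5 bears the furan ring and the new double bond to C1, with the furan ring and N6 drawn on opposite sides of that double bond. The geometries come from B3LYP-D3(BJ)/def2-SVP; the barriers, electronic energies in the gas phase, count from the reactant at its lowest located minimum. +2.8 kcal/mol: by so much this step's barrier moves from B3LYP-D3(BJ)/def2-SVP, 25.1 kcal/mol, to ωB97M-V/def2-TZVP, 27.9 kcal/mol. Eight of ten of the 30 steps of its class computed alike show a move between +0.6 kcal/mol and +2.7 kcal/mol, with a median of +1.5 kcal/mol: this step lies over the upper end of that span. A next step of this class computed alike: its barrier at B3LYP-D3(BJ)/def2-SVP plus the class's median, give or take 1.2 kcal/mol, is what to expect at ωB97M-V/def2-TZVP: it held in eight of ten or more of these steps. Held against this step: the sum, 26.6 kcal/mol, lies 1.3 kcal/mol from the barrier at ωB97M-V/def2-TZVP, 27.9 kcal/mol: outside the allowance.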